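`C[N+:4]([C-:3](c1ccccc1F)[CH:2]=[CH2:5])=[CH2:6]>>C[N:4]1[C:3](c2ccccc2F)=[CH:2][CH2:5][CH2:6]1`
`C[C-:3]([CH:2]=[CH2:5])[N+:4](C)=[CH2:6]>>C[C:3]1=[CH:2][CH2:5][CH2:6][N:4]1C`

As drawn, from left to right, either reaction is a 1,5-electrocyclisation of a C-vinyl azomethine ylide.

The single change between the two structures is the group on C3: the 2-fluorophenyl member has a 2-fluorophenyl ring there, the methyl member a methyl group. Everything else in the two starting molecules is the same. Each has an open chain of five atoms, C5, C2, C3, N4 and C6, with a formal negative charge on C3 and a formal positive charge on N4. C5 is the methylene end of a vinyl group joined to C3 through C2. C6 is a methylene end double-bonded to N4, and N4 also carries a methyl group of its own. In both reactions the two methylene ends join: C6-C5 forms, and no bond breaks. N4-C6 drops to a single bond, C2-C5 drops to a single bond, and C3-C2 rises to a double bond. The changed group sits on C3, in the middle of the chain, two bonds from C5 and two bonds from C6. C3 itself is neither end of the new bond. Each product is a neutral five-membered ring with one nitrogen and four carbons. In that ring, C3 stands beside N4 and keeps its group.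

Two barriers that lie 1.0 kcal/mol or less apart count as too close to call; the kind of energy and the medium stay the same throughout: electronic energy, in the gas phase; both members' barriers are counted from the reactant at its lowest located minimum; no structure is optimised anew for either level: the geometries are those of B3LYP-D3(BJ)/def2-SVP.

At B3LYP-D3(BJ)/def2-SVP the barrier is 12.0 kcal/mol for the 2-fluorophenyl member and 12.9 kcal/mol for the methyl member: 0.9 kcal/mol apart, and so too close to call.

The 2-fluorophenyl member comes to a barrier of 12.2 kcal/mol at B3LYP-D3(BJ)/def2-TZVP, the methyl member to one of 13.6 kcal/mol: the 2-fluorophenyl member has the lower barrier, by 1.4 kcal/mol.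

Set against B3LYP-D3(BJ)/def2-SVP, B3LYP-D3(BJ)/def2-TZVP moves the 2-fluorophenyl member's barrier by +0.2 kcal/mol and the methyl member's by +0.7 kcal/mol; the gap, the methyl member's barrier less the 2-fluorophenyl member's, goes from +0.9 kcal/mol to +1.4 kcal/mol: a move of 0.5 kcal/mol.

With 123 pairs of 79 reactions of this class counted, the sizes of the moves have these medians: 0.7 kcal/mol for a barrier, 0.2 kcal/mol for a gap; for eight of ten gaps the move is 0.4 kcal/mol or less; the order that is called at B3LYP-D3(BJ)/def2-SVP, in 61 pairs, stands at B3LYP-D3(BJ)/def2-TZVP in 55, is turned round in none and is too close to call in 6; this pair is among those counted.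

If a further pair of this class is in question, the gap at B3LYP-D3(BJ)/def2-TZVP is estimated as the gap at B3LYP-D3(BJ)/def2-SVP, plus or minus 0.4 kcal/mol in eight cases of ten; the barriers themselves move at least twice as far: 0.7 kcal/mol in the median against 0.2 kcal/mol; how true either level is lies outside these numbers.

Here the gap moves by 0.5 kcal/mol, which is beyond the allowance of 0.4 kcal/mol; at B3LYP-D3(BJ)/def2-SVP the two are too close to call; at B3LYP-D3(BJ)/def2-TZVP the 2-fluorophenyl member has the lower barrier.

How often such an estimate holds was counted on some computed cases of the class; for further cases it may hold less often.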